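Student: When somebody quotes the barrier of this hydrogen shift, which number do they mean?

Tutor: Let us begin with the structures. The reactant `FC(F)[CH2:6]/[CH:5]=[CH:1]\[CH:3]=[CH2:7]` carries a difluoromethyl group on C6, the saturated carbon that also bears H6. C6 is joined to C5, and the chain runs on through C1 and C3 to the methylene end C7. In the product `FC(F)/[CH:6]=[CH:5]\[CH:1]=[CH:3]/[CH3:7]` the hydrogen sits on C7. H6-C6 breaks and H6-C7 forms. C6-C5 rises to a double bond, and C5-C1 drops to a single bond. C1-C3 rises to a double bond, and C3-C7 drops to a single bond.

The forecaster reasoned that a hydrogen shift across a simple diene of this kind sets the baseline for the climb. It thought that the difluoromethyl group on the carbon giving up the hydrogen should hamper the loss only slightly. The compact arrangement of the chain was expected to cost a little extra, so the barrier should lie marginally above the baseline. For the reaction energy, the forecaster argued that a diene with two internal double bonds should be the more stable one. It expected the gain to stay small, because each new double bond would carry two cis substituents and the difluoromethyl group would add little conjugation.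

Now the convention: barriers are counted from the reactant at its lowest located minimum; unless something else is named they are given in electronic energy, in the gas phase, at ωB97M-V/def2-TZVP//B3LYP-D3(BJ)/def2-SVP. For this saddle point the calculation finds a barrier of 40.7 kcal/mol in electronic energy above the reactant at its lowest located minimum at ωB97M-V/def2-TZVP//B3LYP-D3(BJ)/def2-SVP in the gas phase. On the height of the climb, the blind forecast of 35.0 kcal/mol for the barrier in electronic energy above the reactant at its lowest located minimum at ωB97M-V/def2-TZVP//B3LYP-D3(BJ)/def2-SVP in the gas phase came out 5.7 kcal/mol too low. The blind forecast of -3.0 kcal/mol for the reaction energy in electronic energy between the separate, relaxed molecules of the two sides at ωB97M-V/def2-TZVP//B3LYP-D3(BJ)/def2-SVP in the gas phase came out 4.3 kcal/mol too low.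

That was bare electronic energy. Zero-point energy is the vibrational energy that a molecule keeps even in its lowest vibrational state. With it included one obtains a barrier of 37.9 kcal/mol in electronic energy with zero-point energy above the reactant at its lowest located minimum at ωB97M-V/def2-TZVP//B3LYP-D3(BJ)/def2-SVP in the gas phase. The next kind is a barrier of 37.1 kcal/mol in enthalpy above the reactant at its lowest located minimum at ωB97M-V/def2-TZVP//B3LYP-D3(BJ)/def2-SVP in the gas phase. Then comes a barrier of 39.4 kcal/mol in free energy (harmonic, 1 atm) above the reactant at its lowest located minimum at ωB97M-V/def2-TZVP//B3LYP-D3(BJ)/def2-SVP in the gas phase. Another treatment of the low modes leads to a barrier of 38.9 kcal/mol in free energy (low modes after Grimme, 1 atm) above the reactant at its lowest located minimum at ωB97M-V/def2-TZVP//B3LYP-D3(BJ)/def2-SVP in the gas phase. With the other standard state the harmonic value is a barrier of 39.4 kcal/mol in free energy (harmonic, 1 M) above the reactant at its lowest located minimum at ωB97M-V/def2-TZVP//B3LYP-D3(BJ)/def2-SVP in the gas phase.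

Next, the level of theory: on the geometries optimised at B3LYP-D3(BJ)/def2-SVP, the saddle point's and those of the minima on both sides, the barrier in electronic energy above the reactant at its lowest located minimum in the gas phase comes to 37.3 kcal/mol at B3LYP-D3(BJ)/def2-SVP, 38.4 kcal/mol at B3LYP-D3(BJ)/6-31G(d), 39.0 kcal/mol at ωB97X-D/def2-SVP and 40.7 kcal/mol at ωB97M-V/def2-TZVP. As for the two shifts against the geometry's own level, in electronic energy in the gas phase, the change from B3LYP-D3(BJ)/def2-SVP to B3LYP-D3(BJ)/6-31G(d)//B3LYP-D3(BJ)/def2-SVP raises the barrier, counted from the reactant at its lowest located minimum, by 1.1 kcal/mol, and in electronic energy in the gas phase, the change from B3LYP-D3(BJ)/def2-SVP to ωB97X-D/def2-SVP//B3LYP-D3(BJ)/def2-SVP raises the barrier, counted from the reactant at its lowest located minimum, by 1.7 kcal/mol.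

The medium comes at the end. For acetonitrile, going from the gas phase to the SMD (solvation model based on density) continuum model of acetonitrile at B3LYP-D3(BJ)/def2-SVP, in electronic energy, moves the barrier, counted from the reactant at its lowest located minimum, by 0.3 kcal/mol, which counts as about the same. For toluene, going from the gas phase to the SMD (solvation model based on density) continuum model of toluene at B3LYP-D3(BJ)/def2-SVP, in electronic energy, moves the barrier, counted from the reactant at its lowest located minimum, by 0.0 kcal/mol, which counts as about the same.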